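Here is today's step on the board, so take a moment to read it: `COc1cccc(/[CH:5]=[CH:4]/[CH2:9][O:8][CH:3]=[CH2:1])c1>>COc1cccc([C@@H:5]([CH2:1][CH:3]=[O:8])[CH:4]=[CH2:9])c1`.

The forecaster pictured C1, C3, O8, C9, C4 and C5 as one cyclic array of six atoms. The step drawn here, read from left to right, is a Claisen-type [3,3]-sigmatropic rearrangement of an allyl vinyl or allyl aryl ether, sulfide or amine.

Now read the drawing with me. C1-C5 forms and O8-C9 breaks. Around the same atoms, C3-O8 rises to a double bond, C1-C3 drops to a single bond, C9-C4 rises to a double bond and C4-C5 drops to a single bond. The aryl ring stands on C5, and its methoxy group stands meta to the chain. The path you are following is a boat: at the saddle point the six ring atoms lie roughly as in the boat form of cyclohexane, not as in its chair form.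

What can you reason out from these structures alone? Start with the aryl ring. The forecaster reasoned that conjugation between the aryl ring and the double bond would stabilise the reactant. It reasoned that this conjugation would be partly lost on the way to the transition state, and that the barrier would sit above that of the bare parent. The forecaster reasoned that an aryl group on C5 could tolerate some positive or radical character. It reasoned that this should favour a transition state with the breaking bond extended and the forming bond distant from its final length. The forecaster judged that the meta methoxy group would do little.

And the boat? The forecaster reasoned that a boat would cost extra over a chair through eclipsing across the ring and poorer orbital alignment. The forecaster guessed a figure for the barrier on top of those costs. It expected C1-C5 to be long and O8-C9 to be stretched at the transition state, and it guessed a length for each. The forecaster concluded that the transition state should be central.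

Now to the calculation, and to energies. Energies are given in electronic energy at ωB97M-V/def2-TZVP//B3LYP-D3(BJ)/def2-SVP in the gas phase, unless something else is named, and a barrier is counted from the reactant at its lowest located minimum. What separates the two ends of the step? Taking the two sides as they stand, the calculation has a reaction energy of -13.9 kcal/mol in electronic energy between the separate, relaxed molecules of the two sides at ωB97M-V/def2-TZVP//B3LYP-D3(BJ)/def2-SVP in the gas phase.

How high is the climb between them? The barrier in electronic energy above the reactant at its lowest located minimum in the gas phase, always with the saddle point and the minima on both sides as optimised at B3LYP-D3(BJ)/def2-SVP, comes to 31.1 kcal/mol at B3LYP-D3(BJ)/def2-SVP, 29.1 kcal/mol at B3LYP-D3(BJ)/6-31G(d), 39.4 kcal/mol at M06-2X/def2-TZVP, 35.2 kcal/mol at PBE0-D3(BJ)/def2-SVP and 37.5 kcal/mol at ωB97M-V/def2-TZVP. The blind forecast of 33.5 kcal/mol for the barrier in electronic energy above the reactant at its lowest located minimum at ωB97M-V/def2-TZVP//B3LYP-D3(BJ)/def2-SVP in the gas phase came out 4.0 kcal/mol too low.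

Go up to the saddle point and look at its geometry. The optimised structure has a single imaginary frequency of 365i cm-1. Take the forming bond. The path comes to rest with C1-C5 at 1.55 Å at the product end of the path. What do you see at the top? There the structure has C1-C5 at 2.47 Å at the transition state. The forecast of 2.35 Å for C1-C5 came out 0.12 Å too short, which counts as a hit.

Turn to the breaking bond: the path opens with O8-C9 at 1.42 Å at the reactant end of the path. At the top the computed geometry has O8-C9 at 2.06 Å at the transition state. The forecast of 1.92 Å for O8-C9 came out 0.14 Å too short, which counts as a hit.

How do the two bonds share the motion over the top? C1-C5 makes up 38% of the stretching of the two forming and breaking bonds in the imaginary mode, and O8-C9 makes up 62% of the stretching of the two forming and breaking bonds in the imaginary mode.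

One question remains: what does the transition state look like in terms of bonding? By bond order is meant the Wiberg bond order in the IAO basis, by charge the IAO charge, at B3LYP-D3(BJ)/def2-SVP. The two bonds in play carry a C1-C5 bond order of 0.26 at the transition state and an O8-C9 bond order of 0.33. The bonds around them carry a C3-O8 bond order of 1.44 and a C9-C4 bond order of 1.48. Beside these stand a C1-C3 bond order of 1.50 and a C4-C5 bond order of 1.44.

How far has each bond come, then? C1-C5 has covered 27% of the way to its product bond order, and O8-C9 has covered 65% of the way to its product bond order. The two forming and breaking bonds have made 46% of their change in bond order on average. The blind forecast that the transition state would be central holds: the saddle point is central.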